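As drawn, the azide `C=C[N:7]=[N+:4]=[N-:2]` carries a vinyl group on N7, while N2 is the free terminal nitrogen and N4 lies between them. In the alkene `[CH2:8]=[C:5](C)C`, C5 bears two methyl groups and C8 is a methylene end. The product `C=C[N:7]1[CH2:8][C:5](C)(C)[N:2]=[N:4]1` is a ring of five atoms. N7-C8 forms and N2-C5 forms, and C8-C5 and N7-N4 each drop to a single bond.

The forecaster reasoned that the two methyl groups would make the alkene a readier partner for the azide. It reasoned that the pairing of ends asked for here should be the less suited one, and that this should cost some energy. The vinyl group was thought to make the azide somewhat less reactive. For the reaction energy, the forecaster argued that two pi bonds would be traded for two sigma bonds, and that the closing of the ring would take back part of the gain.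

A convention is needed at this point: barriers are counted from the separated molecules; unless something else is named they are given in electronic energy, in the gas phase, at ωB97M-V/def2-TZVP//B3LYP-D3(BJ)/def2-SVP. For this saddle point the calculation gives a 22.1 kcal/mol barrier in electronic energy above the separated molecules at ωB97M-V/def2-TZVP//B3LYP-D3(BJ)/def2-SVP in the gas phase. On the height of the step, the blind forecast of 23.0 kcal/mol for the barrier in electronic energy above the separated molecules at ωB97M-V/def2-TZVP//B3LYP-D3(BJ)/def2-SVP in the gas phase came out 0.9 kcal/mol too high, which counts as a hit. The blind forecast of -22.0 kcal/mol for the reaction energy in electronic energy between the separate, relaxed molecules of the two sides at ωB97M-V/def2-TZVP//B3LYP-D3(BJ)/def2-SVP in the gas phase came out 12.1 kcal/mol too high.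

The kind of energy comes next. With vibrational ground-state terms included, the same saddle point has a 23.1 kcal/mol barrier in electronic energy with zero-point energy above the separated molecules at ωB97M-V/def2-TZVP//B3LYP-D3(BJ)/def2-SVP in the gas phase. The thermal step is this: going from electronic energy to enthalpy at B3LYP-D3(BJ)/def2-SVP in the gas phase moves the barrier, counted from the separated molecules, by 0.5 kcal/mol, which counts as about the same. The free energy of activation is the difference in free energy between the saddle point and the chosen starting state, thermal and entropic terms included, at a stated standard state. In the harmonic treatment one finds a 34.8 kcal/mol barrier in free energy (harmonic, 1 atm) above the separated molecules at ωB97M-V/def2-TZVP//B3LYP-D3(BJ)/def2-SVP in the gas phase. With the other treatment of low modes it becomes a 35.4 kcal/mol barrier in free energy (low modes after Grimme, 1 atm) above the separated molecules at ωB97M-V/def2-TZVP//B3LYP-D3(BJ)/def2-SVP in the gas phase. Changing the standard state leaves a 33.5 kcal/mol barrier in free energy (low modes after Grimme, 1 M) above the separated molecules at ωB97M-V/def2-TZVP//B3LYP-D3(BJ)/def2-SVP in the gas phase.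

Last, the level of theory is varied: on the geometries optimised at B3LYP-D3(BJ)/def2-SVP, the saddle point's and those of the minima on both sides, the barrier in electronic energy above the separated molecules in the gas phase comes to 15.3 kcal/mol at B3LYP-D3(BJ)/def2-SVP, 24.4 kcal/mol at M06-2X/def2-TZVP, 21.0 kcal/mol at ωB97X-D/6-311+G(d,p), 19.8 kcal/mol at ωB97X-D/def2-SVP and 22.1 kcal/mol at ωB97M-V/def2-TZVP. Against the level of the geometry, going from B3LYP-D3(BJ)/def2-SVP to M06-2X/def2-TZVP//B3LYP-D3(BJ)/def2-SVP, in electronic energy in the gas phase, raises the barrier, counted from the separated molecules, by 9.1 kcal/mol. For a further functional, going from B3LYP-D3(BJ)/def2-SVP to ωB97X-D/6-311+G(d,p)//B3LYP-D3(BJ)/def2-SVP, in electronic energy in the gas phase, raises the barrier, counted from the separated molecules, by 5.8 kcal/mol.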